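Two bonds have to form and two have to break in `[CH3:3][OH:5].COC(OC)[CH:8]=[O:6]>>[CH2:3]=[O:5].COC(OC)[CH2:8][OH:6]`: H3-C8 and H5-O6 form, H3-C3 and O5-H5 break. Methanol gives up H3 from C3 and H5 from O5, and the aldehyde takes both, the former H3 on C8 and the former H5 on O6. C3-O5 rises to a double bond and C8-O6 drops to a single bond. Methanol leaves as formaldehyde and the aldehyde leaves as an alcohol.

Now the one change. The aldehyde in that drawing is `COC([CH:8]=[O:6])OC`, the dimethoxymethyl member. Swap it for `N#Cc1cccc([CH:8]=[O:6])c1`, the 3-cyanophenyl member, and methanol stays as it was. The group that varies sits directly on C8, an atom that gains a bond to the former H3. The cyano group itself sits meta to C8 on the ring.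

Choosing between these two aldehydes, I want to know a few things. How high is the barrier with each group? What does the hydrogen arriving at C8 look like at the transition state? How far has H5 moved? And where does each reaction end?

Here the level is ωB97M-V/def2-TZVP//B3LYP-D3(BJ)/def2-SVP in the gas phase, energies are told in electronic energy and a barrier is measured from the separated molecules, save where something else is named. In the calculation, going from the dimethoxymethyl member to the 3-cyanophenyl member raises the barrier in electronic energy above the separated molecules at ωB97M-V/def2-TZVP//B3LYP-D3(BJ)/def2-SVP in the gas phase by 4.1 kcal/mol, from 27.5 kcal/mol to 31.6 kcal/mol.

Now the transition states, one bond at a time. Bond orders are Wiberg bond orders in the IAO basis and charges are IAO charges, at B3LYP-D3(BJ)/def2-SVP. Start with H3-C8, the bond forming on the atom that carries the group, and with H3-C3, the bond that H3 leaves. The two members are about the same in the share of its change in bond order that H3-C8 has made, the share of its change in bond order that H3-C3 has made, the charge on H3, the charge on C3, the charge on O5, the charge on H5, the charge on C8 and the charge on O6, all at the transition state. For the hydrogen on its way to C8, H3-C3 and H3-C8 are about equally far along at the transition state of the 3-cyanophenyl member.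

Next comes H5, travelling from O5 to O6. How far has H5-O6 come? The share of its change in bond order that H5-O6 has made at the transition state of the 3-cyanophenyl member, 56%, is larger than that at the transition state of the dimethoxymethyl member, 49%. And the bond that H5 leaves, O5-H5? The share of its change in bond order that O5-H5 has made at the transition state of the 3-cyanophenyl member, 55%, is larger than that at the transition state of the dimethoxymethyl member, 48%. Setting the two bonds to H5 side by side, at the transition state of the 3-cyanophenyl member, H5-O6 and O5-H5 are about equally far along. Reading all four bonds at once, H3-C8, H5-O6, H3-C3 and O5-H5 are about equally far along at the transition state of the dimethoxymethyl member. Along the path, the transition state is central in both members.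

Where does each reaction end? In the computed energies, the reaction energy in electronic energy between the separate, relaxed molecules of the two sides at ωB97M-V/def2-TZVP//B3LYP-D3(BJ)/def2-SVP in the gas phase for the dimethoxymethyl member, 0.0 kcal/mol, is lower than that for the 3-cyanophenyl member, 6.7 kcal/mol.

Last, the two barriers once more: the barrier in electronic energy above the separated molecules at B3LYP-D3(BJ)/def2-SVP in the gas phase for the dimethoxymethyl member, 18.0 kcal/mol, is lower than that for the 3-cyanophenyl member, 23.2 kcal/mol.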